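The question is how high the barrier of `C[C:7]([CH3:3])=[C:8](C)/[CH:1]=[N:2]/c1ccccc1Cl>>C[C:7](=[CH2:3])/[C:8](C)=[CH:1]\[NH:2]c1ccccc1Cl` stands and what its transition state looks like.

The forecaster pictured a concerted motion of H3 in which no charge would be created. As drawn, from left to right, this step is a [1,5] sigmatropic shift of hydrogen from a methyl group, cis to the imine carbon and facing the lone pair of nitrogen, to the nitrogen of a 1-azadiene, giving a dienamine.

The drawing gives the chain at once. C3 is a methyl carbon on C7, C7 is double-bonded to C8, C8 carries C1, and C1 is double-bonded to N2, which bears the ortho-chlorophenyl group. C7 holds a second methyl group, and C8 holds a methyl group of its own. H3-C3 breaks and H3-N2 forms. C3-C7 and C8-C1 each rise to a double bond, while C7-C8 and C1-N2 each drop to a single bond. In the product C3 is a terminal methylene end, and N2 carries the former H3 and the aryl ring.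

The forecaster reasoned from the open-chain all-carbon relatives of this step and expected nitrogen at the end of the chain to bring the barrier down somewhat. It argued that the lone pair and the greater electronegativity of nitrogen would make N2 a good acceptor for a partly protic hydrogen. The forecaster also expected the new nitrogen-hydrogen bond to be strong. Against this, it expected the conjugated imine to be the more stable tautomer, so that the step should be mildly uphill. The forecaster thought the ortho-chlorophenyl group would slightly disfavour the product and the arrival of the hydrogen at nitrogen. The forecaster judged these effects against one another and fixed on a single value for the barrier. The forecaster pictured H3 roughly midway between C3 and N2. It expected the stretched carbon-hydrogen bond to stay slightly longer than the forming nitrogen-hydrogen bond, because nitrogen-hydrogen bonds at equilibrium should be the shorter kind. A mildly uphill step should have a balanced, central transition state.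

The cost of the shift is the next matter. For the energetics, energies are given in electronic energy at ωB97M-V/def2-TZVP//B3LYP-D3(BJ)/def2-SVP in the gas phase and a barrier is counted from the reactant at its lowest located minimum, unless something else is named. One set of structures, the saddle point and the minima on both sides as optimised at B3LYP-D3(BJ)/def2-SVP, gives a barrier in electronic energy above the reactant at its lowest located minimum in the gas phase of 23.8 kcal/mol at B3LYP-D3(BJ)/def2-SVP, 28.7 kcal/mol at B3LYP/6-31G(d), 27.4 kcal/mol at M06-2X/6-311+G(d,p), 27.4 kcal/mol at ωB97X-D/def2-TZVP and 28.1 kcal/mol at ωB97M-V/def2-TZVP. The blind forecast of 32.0 kcal/mol for the barrier in electronic energy above the reactant at its lowest located minimum at ωB97M-V/def2-TZVP//B3LYP-D3(BJ)/def2-SVP in the gas phase proved 3.9 kcal/mol too high.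

Turning to the medium, going from the gas phase to the SMD (solvation model based on density) continuum model of acetonitrile at B3LYP-D3(BJ)/def2-SVP, in electronic energy, moves the barrier, counted from the reactant at its lowest located minimum, by 0.3 kcal/mol: the two values count as about the same. For the other solvent, going from the gas phase to the SMD (solvation model based on density) continuum model of toluene at B3LYP-D3(BJ)/def2-SVP, in electronic energy, moves the barrier, counted from the reactant at its lowest located minimum, by 0.2 kcal/mol: the two values count as about the same. The step as a whole comes to a reaction energy of -0.8 kcal/mol in electronic energy between the reactant and the product, each at its lowest located minimum at ωB97M-V/def2-TZVP//B3LYP-D3(BJ)/def2-SVP in the gas phase.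

The geometry of the saddle point is the next question. The breaking bond shows an H3-C3 distance of 1.10 Å at the reactant end of the path and an H3-C3 distance of 1.38 Å at the transition state. The forecast of 1.40 Å for H3-C3 proved 0.02 Å too long, which counts as a hit. The forming bond is described by an H3-N2 distance of 1.02 Å at the product end of the path and an H3-N2 distance of 1.34 Å at the transition state. The forecast of 1.30 Å for H3-N2 proved 0.04 Å too short, which counts as a hit.

What remains is how far the bonds have come. Here the bond orders are of Wiberg's kind, in the IAO basis and the charges are IAO charges, at B3LYP-D3(BJ)/def2-SVP. The two bonds to the migrating hydrogen carry a bond order of 0.42 for H3-N2 at the transition state and a bond order of 0.45 for H3-C3. Then come the bonds of the chain, with a bond order of 1.35 for C3-C7 and a bond order of 1.38 for C8-C1. The chain also has a bond order of 1.37 for C7-C8 and a bond order of 1.45 for C1-N2. H3-N2 stands at 49% of its change in bond order, and H3-C3 stands at 53% of its change in bond order. The two forming and breaking bonds have made 51% of their change in bond order on average, with a synchronicity of 0.96 at the transition state. The blind forecast that the transition state would be central holds: the saddle point is central.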